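Student: How close can one come to the saddle point of `CC[CH2:7][C:9]#[N:8]>>CC[CH2:7][N+:8]#[C-:9]` from the drawing alone, and what does the calculation give?

Let us begin with what the forecaster could see. It had the two structures, `CC[CH2:7][C:9]#[N:8]` and `[C-:9]#[N+:8][CH2:7]CC`, the list of bonds that change, the level and the medium. It saw no number of the calculation. The drawing says this much to anyone. C7 is the methylene carbon of the propyl chain, and in the reactant it is bonded to C9 of the cyano group. In the product it is bonded to N8, and C9 is then the terminal atom with a formal negative charge, while N8 carries a formal positive charge. C7-N8 forms and C7-C9 breaks. The three reacting atoms make a ring of three atoms at the transition state.

Now the reasoning. The forecaster pictured C7 bridging C9 and N8 while the cyano unit stayed largely intact. It reasoned that the product should lie above the reactant, since the product carries separated formal charges and a carbon with a lone pair. From that the forecaster concluded that the transition state would be late. On the geometry, the forecaster argued that both partial bonds would have to be long, because the bond between C9 and N8 is short and C7 should sit roughly over its middle. It expected the forming bond to be the shorter of the two, since it thought the transition state late. On the energy, the forecaster reasoned that a primary carbon should be poor at carrying partial positive character, so that the migration would be costly. It also expected the unfavourable reaction energy to add to that cost.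

Then the calculation. On the shape of the path, the path runs in one stage. The starting point has C7-C9 at 1.46 Å at the reactant end of the path, and the far side has C7-N8 at 1.42 Å at the product end of the path. Between them, the saddle point shows lengths of 1.86 Å for C7-N8 and 1.81 Å for C7-C9 at the transition state, with a single imaginary frequency of 453i cm-1. A convention is needed for what comes next: the charges are IAO charges and the bond orders are of Wiberg's kind, in the IAO basis, at B3LYP-D3(BJ)/def2-SVP. The calculation gives a C7-N8 bond order of 0.45 at the transition state and a C7-C9 bond order of 0.54. As for the overall progress, the two forming and breaking bonds have made 47% of their change in bond order on average.

For the energies a second convention applies: the level is ωB97M-V/def2-TZVP//B3LYP-D3(BJ)/def2-SVP in the gas phase and the energies are given in electronic energy, unless something else is named; a barrier is counted from the minimum at the reactant end of the path. The calculation gives a reaction energy of 20.5 kcal/mol in electronic energy between the minima at the two ends of the path at ωB97M-V/def2-TZVP//B3LYP-D3(BJ)/def2-SVP in the gas phase. For the climb, on this one geometry the barrier in electronic energy above the minimum at the reactant end of the path in the gas phase comes to 63.6 kcal/mol at B3LYP-D3(BJ)/def2-SVP, 59.2 kcal/mol at M06-2X/def2-TZVP and 58.4 kcal/mol at ωB97M-V/def2-TZVP.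

Now the guesses, one at a time. On the forming bond: the blind forecast of 1.95 Å for C7-N8 at the transition state came out 0.09 Å too long, which counts as a hit. On the breaking bond: the forecast of 2.05 Å for C7-C9 came out 0.24 Å too long. On the place of the saddle point along the path: the blind forecast that the transition state would be late does not hold: this is a central transition state. On the height of the climb: the blind forecast of 55.0 kcal/mol for the barrier in electronic energy above the minimum at the reactant end of the path at ωB97M-V/def2-TZVP//B3LYP-D3(BJ)/def2-SVP in the gas phase came out 3.4 kcal/mol too low.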